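Student: If a paper quotes a barrier for this fragmentation, how far does the number depend on the level that was chosen?

Tutor: Let us start with the bonds themselves. In `C[C:1](=O)[NH:7][CH2:2][NH2:5]` the carbonyl carbon C1 is bonded to N7, N7 is bonded to the methylene carbon C2, and C2 carries the free amino nitrogen N5. The products are `[NH:7]=[CH2:2]` and `C[C:1](=O)[NH2:5]`. To get there, C1-N5 forms, while N7-C1 breaks and C2-N5 breaks. C2-N7 rises to a double bond, and it stays behind as the small imine fragment. The acetyl group simply exchanges one nitrogen for the other, and each nitrogen keeps the hydrogens it began with.

Now look at which atoms take part: C1, N7, C2 and N5. At the saddle point these reacting atoms form a ring of four atoms. The saddle point and the minima on both sides of it were optimised at B3LYP-D3(BJ)/def2-SVP in the gas phase, and every other level is a single point on those same structures.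

That leaves your question in a sharper form. How high is the barrier at the level of the geometries? What do the other levels give on those structures? What does the dispersion term contribute here?

Before any energy, one convention: what follows is electronic energy at B3LYP-D3(BJ)/def2-SVP in the gas phase wherever nothing else is named, with each barrier counted from the minimum at the reactant end of the path.

With that settled, here are the barriers, one level after another: the barrier in electronic energy above the minimum at the reactant end of the path in the gas phase, always with the saddle point and the minima on both sides as optimised at B3LYP-D3(BJ)/def2-SVP, comes to 68.1 kcal/mol at B3LYP-D3(BJ)/def2-SVP, 69.4 kcal/mol at B3LYP/def2-SVP and 70.3 kcal/mol at M06-2X/def2-TZVP.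

The energy of the step itself is a separate matter. At the level of the geometries the step has a 15.4 kcal/mol reaction energy in electronic energy between the minima at the two ends of the path at B3LYP-D3(BJ)/def2-SVP in the gas phase. With the dispersion term left out, the same structures show a 14.2 kcal/mol reaction energy in electronic energy between the minima at the two ends of the path at B3LYP/def2-SVP//B3LYP-D3(BJ)/def2-SVP in the gas phase. The third level yields a 17.7 kcal/mol reaction energy in electronic energy between the minima at the two ends of the path at M06-2X/def2-TZVP//B3LYP-D3(BJ)/def2-SVP in the gas phase.

Now the shifts in the barrier, in the same order of levels. For the dispersion term, at B3LYP-D3(BJ)/def2-SVP, in electronic energy, the D3(BJ) dispersion term lowers the barrier, counted from the minimum at the reactant end of the path, by 1.3 kcal/mol. For the third level, going from B3LYP-D3(BJ)/def2-SVP to M06-2X/def2-TZVP//B3LYP-D3(BJ)/def2-SVP, in electronic energy in the gas phase, raises the barrier, counted from the minimum at the reactant end of the path, by 2.2 kcal/mol.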